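`Clc1cccc([C:8]#[C:9][CH2:3][O:6][CH:4]=[CH2:1])c1`

How high is the barrier of this rearrangement, and how far does the number differ from one calculation to the next?

Start with the ring in which the bonds change: at the transition state the reacting atoms C1, C4, O6, C3, C9 and C8 form a ring of six atoms, and each of them can be found in the reaction as drawn, `Clc1cccc([C:8]#[C:9][CH2:3][O:6][CH:4]=[CH2:1])c1>>Clc1cccc([C:8]([CH2:1][CH:4]=[O:6])=[C:9]=[CH2:3])c1`.

Take the left side. C1 is the methylene end of a vinyl group and is double-bonded to C4. C4 carries O6, so this oxygen is an ether oxygen with the vinyl group on one side. On its other side O6 holds C3, a methylene carbon, and C3 is attached to C9. C9 and C8 are the two carbons of the alkyne, and C8 carries the benzene ring, with its chlorine meta to the alkyne. Read in that order, the six atoms make an open chain with C1 at one end and C8 at the other, and these two ends share no bond in the reactant.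

Now the right side. C1-C8 is the new bond. O6-C3 breaks, and it is the bond in the middle of the chain. On the oxygen side an aldehyde appears: C4-O6 rises to a double bond and C1-C4 drops to a single bond. C4 keeps its one hydrogen, which is now the aldehyde hydrogen. On the other side C3-C9 rises to a double bond and C9-C8 drops to a double bond. This gives an allene with C9 at its centre, C3 as its terminal methylene, and C8 as the end that holds the benzene ring and C1. So one bond forms, one breaks and four others change order, all in the same step, and three electron pairs are reshuffled along the chain. The benzene ring and its chlorine stand as they were.

Each number in a solvent rests on single points at the gas-phase geometries, in electronic energy at B3LYP-D3(BJ)/def2-SVP, and is set against the gas phase; the barrier is counted from the minimum at the reactant end of the path; up to 0.5 kcal/mol counts as about the same. The calculation finds a barrier of 28.0 kcal/mol in the gas phase. For acetonitrile, the conductor-like model raises the barrier by 0.4 kcal/mol; SMD raises it by 0.8 kcal/mol: the first counts as about the same as in the gas phase. For toluene, the conductor-like model raises the barrier by 0.3 kcal/mol; SMD raises it by 0.3 kcal/mol: both count as about the same as in the gas phase. Acetonitrile and toluene leave the barrier about where the other does, 0.1 kcal/mol apart, both in the conductor-like model. The charges are IAO charges. The labelled atoms are the six chain atoms as drawn, C1 and C3 the two methylene carbons, C4 the vinyl carbon that bears oxygen, O6 the oxygen, C9 and C8 the alkyne carbons, and the bonds that change at them are C1-C8, O6-C3, C4-O6, C3-C9, C1-C4 and C9-C8. The labelled atoms bear 0.16 e more charge, whatever its sign, at the transition state than at the reactant end of the path. In every 100 steps computed alike whose labelled atoms bear over 0.10 e more charge, signs aside, at the transition state, acetonitrile in the conductor-like model lowers the barrier in 64, raises it in 16 and leaves it about the same in 20: this step belongs to the 20 with about the same barrier; in SMD acetonitrile raises this step's barrier.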